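What the forecaster could see was the drawing and the list of bonds that change, and what it could not see was any number from the calculation. The drawing is `C[O:6][C@@:9](C)(O)[CH2:3][NH2:7]>>C[O:6][CH2:3][C@@:9](C)(O)[NH2:7]`.

C9 is a carbon with four different groups on it: the methoxy oxygen O6, a methyl group, a hydroxyl group and the methylene carbon C3. C3 carries the amino nitrogen N7. On the product side O6 stands on C3 and N7 stands on C9, while the methyl and the hydroxyl stay on C9, and C3 and C9 remain joined. Two bonds form, C9-N7 and C3-O6. Two bonds break, C9-O6 and C3-N7. So the two heteroatoms trade places across one carbon-carbon bond, and the rest of the molecule stays as drawn.

The forecaster pictured this as one step with no intermediate and no outside reagent. The forecaster reasoned that O6 and N7 would both have to bridge the carbon-carbon bond at once. The forecaster thought that the lone pairs on O6 and N7 would give some help to the carbon each one approached. The forecaster judged that this help would count for less than the cost of four bonds changing at the same moment. The forecaster concluded that only pyrolysis conditions would get such a step over its barrier.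

The forecaster reasoned that the two ends of the path should lie close in energy, since C9 would carry two heteroatoms on either side. The forecaster concluded that the transition state should stand near the middle of the path. The forecaster expected the partial bond to O6 to be longer at C9 than at C3, since C9 was the more substituted carbon.

Now the calculated structure. At the transition state the reacting atoms C3, C9, N7 and O6 form a ring of four atoms, and each of the four changing bonds can be read in turn. Take the new bond to oxygen: the optimised structure has a C3-O6 distance of 2.16 Å at the transition state, to be set beside a C3-O6 distance of 1.40 Å at the product end of the path. The blind forecast of 1.90 Å for C3-O6 at the transition state was 0.26 Å too short.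

The bond that oxygen is leaving runs from a C9-O6 distance of 1.41 Å at the reactant end of the path to a C9-O6 distance of 2.37 Å at the transition state. The forecast of 2.00 Å for C9-O6 was 0.37 Å too short.

At nitrogen the same structure has a C9-N7 distance of 1.76 Å and a C3-N7 distance of 1.66 Å. The two reference points for these bonds are a C9-N7 distance of 1.45 Å at the product end of the path and a C3-N7 distance of 1.46 Å at the reactant end of the path.

Distances alone leave open how much of each bond is still there. For that question, by bond order is meant the Wiberg bond order in the IAO basis, by charge the IAO charge, at B3LYP-D3(BJ)/def2-SVP. Looking at the two bonds on their way out and then the two on their way in, the bond order of C9-O6 at the transition state, 0.08, is smaller than that of C3-N7, 0.69, and the bond order of C9-N7 at the transition state, 0.56, is larger than that of C3-O6, 0.20. Measured as progress, C9-O6 stands at 94% of its change in bond order at the transition state, and C9-N7 stands at 54% of its change in bond order. For the remaining pair, C3-N7 stands at 34% of its change in bond order, and C3-O6 stands at 19% of its change in bond order. On average the four forming and breaking bonds stand at 50% of their change in bond order. The blind forecast that the transition state would be central holds: this is a central transition state.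

As for the sequence of events, along the path C9-N7 lags behind C9-O6, and along the path C3-N7 lags behind C9-O6. On the oxygen atom's two bonds, along the path C9-O6 changes before C3-O6. The path has a single stage.

The charges on the migrating atoms come next. Oxygen goes from O6 with a charge of -0.41 e at the reactant end of the path to O6 with a charge of -0.74 e at the transition state. Nitrogen goes from N7 with a charge of -0.56 e at the reactant end of the path to N7 with a charge of -0.48 e at the transition state. On the carbons, the calculation has C9 with a charge of 0.41 e at the reactant end of the path and C9 with a charge of 0.41 e at the transition state. The other carbon goes from C3 with a charge of -0.14 e at the reactant end of the path to C3 with a charge of -0.08 e at the transition state.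

That leaves the energy of the step. Barriers are counted from the minimum at the reactant end of the path; unless something else is named they are given in electronic energy, in the gas phase, at ωB97M-V/def2-TZVP//B3LYP-D3(BJ)/def2-SVP. Between the two ends the calculation has a reaction energy in electronic energy between the minima at the two ends of the path at ωB97M-V/def2-TZVP//B3LYP-D3(BJ)/def2-SVP in the gas phase that comes to 3.0 kcal/mol. For the climb to the saddle point, the barrier in electronic energy above the minimum at the reactant end of the path in the gas phase, always with the saddle point and the minima on both sides as optimised at B3LYP-D3(BJ)/def2-SVP, comes to 88.8 kcal/mol at B3LYP-D3(BJ)/def2-SVP, 92.9 kcal/mol at M06-2X/def2-TZVP and 90.3 kcal/mol at ωB97M-V/def2-TZVP. The blind forecast of 55.0 kcal/mol for the barrier in electronic energy above the minimum at the reactant end of the path at ωB97M-V/def2-TZVP//B3LYP-D3(BJ)/def2-SVP in the gas phase was 35.3 kcal/mol too low.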